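Two bonds have to be made in `CS(=O)(=O)[N:2]=[N+:8]=[N-:6].CCCC[C:1]#[CH:9]>>CCCC[c:1]1[n:2](S(C)(=O)=O)[n:8][n:6][cH:9]1`: N2-C1 and N6-C9. No bond has to break as drawn: N2-N8, N8-N6 and C1-C9 all remain, as links of the product's five-membered ring. The step drawn here, read from left to right, is a 1,3-dipolar cycloaddition of an azide to an alkyne. Reading the labels, N2 carries the methylsulfonyl group, N6 is the terminal nitrogen of the azide, C1 carries the butyl chain and C9 carries the hydrogen of the alkyne end. The drawn product places N2 beside C1, with the sulfonyl group and the butyl chain on neighbouring ring atoms.

At the saddle point the reacting atoms C1, C9, N2, N8 and N6 form a ring of five atoms. That saddle point and the minima on both sides were optimised at B3LYP-D3(BJ)/def2-SVP, and each further level in this discussion is a single point on those geometries. Two questions are open. How high is the barrier at each level? And how far does each single-point value lie from the value at the level where the geometries were found?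

For the discussion that follows, energies are given in electronic energy at B3LYP-D3(BJ)/def2-SVP in the gas phase and a barrier is counted from the separated molecules, unless something else is named. Where the geometries were found, the calculation gives a 10.4 kcal/mol barrier in electronic energy above the separated molecules at B3LYP-D3(BJ)/def2-SVP in the gas phase. The first single point exchanges only the basis set and yields a 9.5 kcal/mol barrier in electronic energy above the separated molecules at B3LYP-D3(BJ)/6-31G(d)//B3LYP-D3(BJ)/def2-SVP in the gas phase. A second single point, with another functional and another basis set, has a 15.1 kcal/mol barrier in electronic energy above the separated molecules at PBE0-D3(BJ)/def2-TZVP//B3LYP-D3(BJ)/def2-SVP in the gas phase. The last one retains that basis set with a third functional, and its result is a 21.1 kcal/mol barrier in electronic energy above the separated molecules at M06-2X/def2-TZVP//B3LYP-D3(BJ)/def2-SVP in the gas phase.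

The product side is a separate question, and the same four levels address it in the same order. At the level of the geometries, the step shows a reaction energy that comes to -70.4 kcal/mol in electronic energy between the separate, relaxed molecules of the two sides at B3LYP-D3(BJ)/def2-SVP in the gas phase. The exchange of basis set brings a reaction energy that comes to -70.2 kcal/mol in electronic energy between the separate, relaxed molecules of the two sides at B3LYP-D3(BJ)/6-31G(d)//B3LYP-D3(BJ)/def2-SVP in the gas phase. The second single point has a reaction energy that comes to -69.7 kcal/mol in electronic energy between the separate, relaxed molecules of the two sides at PBE0-D3(BJ)/def2-TZVP//B3LYP-D3(BJ)/def2-SVP in the gas phase. The last one has a reaction energy that comes to -63.1 kcal/mol in electronic energy between the separate, relaxed molecules of the two sides at M06-2X/def2-TZVP//B3LYP-D3(BJ)/def2-SVP in the gas phase.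

There remains the distance of each barrier from the value at the level of the geometries, taken in the same order. For the exchange of basis set, in electronic energy in the gas phase, the change from B3LYP-D3(BJ)/def2-SVP to B3LYP-D3(BJ)/6-31G(d)//B3LYP-D3(BJ)/def2-SVP moves the barrier, counted from the separated molecules, by 0.9 kcal/mol: the two values count as about the same. For the second single point, in electronic energy in the gas phase, the change from B3LYP-D3(BJ)/def2-SVP to PBE0-D3(BJ)/def2-TZVP//B3LYP-D3(BJ)/def2-SVP raises the barrier, counted from the separated molecules, by 4.7 kcal/mol. For the last one, in electronic energy in the gas phase, the change from B3LYP-D3(BJ)/def2-SVP to M06-2X/def2-TZVP//B3LYP-D3(BJ)/def2-SVP raises the barrier, counted from the separated molecules, by 10.7 kcal/mol.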